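`c1ccc([C:8]2=[CH:4][CH:9]=[CH:2][C@@H:3]2[SiH3:1])nc1`

Let us begin with the five-membered carbon ring on the board and ask what hangs on it. A silyl group sits on C3, and C3 also carries one hydrogen. The neighbouring ring carbon on one side is C8, which bears the pyridyl group, joined through the pyridyl carbon beside the nitrogen. The neighbouring ring carbon on the other side is C2, which carries only a hydrogen. Here is the whole step as drawn, with the labels we shall use: `c1ccc([C:8]2=[CH:4][CH:9]=[CH:2][C@@H:3]2[SiH3:1])nc1>>c1ccc([C:8]2=[CH:3][C@@H:2]([SiH3:1])[CH:9]=[CH:4]2)nc1`.

Let us read the left side around the ring. From C3 we pass to C8, then to C4, then to C9, then to C2, and so back to C3. The drawing puts double bonds in C8-C4 and C9-C2, and C3 is the one saturated ring carbon. On the right side the silyl group stands on C2, and the double bonds lie in C3-C8 and C9-C4. There C2 is the saturated ring carbon. The pyridyl group stays on C8 on both sides.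

Now we can list the changes on the board. Si1-C2 forms and Si1-C3 breaks. C3-C8 rises to a double bond, and C9-C4 rises to a double bond. C2-C9 drops to a single bond, and C4-C8 drops to a single bond. Silicon keeps its three hydrogens in both drawings, and no atom leaves the molecule.

As drawn, from left to right, this step is a [1,5]-sigmatropic shift of a silyl group around a cyclopentadiene ring.

What should this step look like, going by the structures alone? The forecaster reasoned that silicon was a good atom to migrate, with large and diffuse valence orbitals that could bridge two adjacent carbons easily. It reasoned that C2 and C3 were already held at bonding distance, so that little reorganisation should be needed. From these two points the forecaster guessed a figure for the barrier. The forecaster pictured a nearly symmetric bridged transition state. It assumed that the bond to C3 would break and the bond to C2 would form at the same moment. The forecaster argued that reactant and product should lie close in energy, so that the transition state should stand roughly midway between them. The forecaster inferred that no intermediate should appear and that the path should run through a single transition state in one continuous motion.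

Now we walk the path from the reactant end towards the product end. In what follows, barriers are counted from the minimum at the reactant end of the path; unless something else is named they are given in electronic energy, in the gas phase, at B3LYP-D3(BJ)/def2-SVP. Charges are IAO charges and bond orders are Wiberg bond orders in the IAO basis. Silicon is the atom to watch, and at each stop we read its two distances and its two bond orders.

At our stop on the climb we look at silicon between C3 and C2: 25% into the stretch of the path in which the bonds change, the electronic energy at B3LYP-D3(BJ)/def2-SVP in the gas phase stands at 10.4 kcal/mol above the minimum at the reactant end of the path; Si1-C2 is 2.34 Å long (bond order 0.18), Si1-C3 is 2.01 Å long (0.67).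

Where along this stretch do we reach the top? The transition state comes at 44% of the stretch of the path in which the bonds change. The blind forecast that the transition state would be central holds: judged by how far the bond changes have come, the transition state is central.

How high is that top? The climb comes out as a barrier in electronic energy above the minimum at the reactant end of the path at B3LYP-D3(BJ)/def2-SVP in the gas phase that comes to 15.1 kcal/mol. Beside it stands a barrier in electronic energy above the minimum at the reactant end of the path at ωB97M-V/def2-TZVP//B3LYP-D3(BJ)/def2-SVP in the gas phase that comes to 12.9 kcal/mol. The blind forecast of 15.0 kcal/mol for the barrier in electronic energy above the minimum at the reactant end of the path at B3LYP-D3(BJ)/def2-SVP in the gas phase lies 0.1 kcal/mol under the calculated value and counts as a hit.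

Next we put the two silicon bonds side by side. Si1-C2 is half changed at 43% of the stretch of the path in which the bonds change, and Si1-C3 is half changed at 43% of that stretch. On the sequence of these two changes, the blind forecast that the two bonds would change together along the path is left without a verdict here.

And the shape of the whole change? The forecast that the path would run in one stage holds: along the path the bonds change in one stage.

At the close of the stretch we look at silicon once more: 100% into the stretch of the path in which the bonds change, the electronic energy at B3LYP-D3(BJ)/def2-SVP in the gas phase stands at 5.4 kcal/mol above the minimum at the reactant end of the path; Si1-C2 is 1.94 Å long (bond order 0.77), Si1-C3 is 2.59 Å long (0.07). The point at 100% of that stretch is not the path's end: its energy stands 2.6 kcal/mol above the minimum at the product end of the path. The calculation gives a reaction energy in electronic energy between the minima at the two ends of the path at B3LYP-D3(BJ)/def2-SVP in the gas phase that comes to 2.8 kcal/mol.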